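The step as drawn is `CN(C)C(=O)[CH:2]=[N+:8]=[N-:4].FC(F)[C:3]#[CH:9]>>CN(C)C(=O)[C@H:2]1[N:8]=[N:4][CH:9]=[C:3]1C(F)F`. On the left, C2 carries one hydrogen and the carbonyl carbon of a dimethylamide group, and N8 stands between C2 and the terminal N4. In the second molecule, C3 carries a difluoromethyl group, and C9 is the end of the alkyne and bears one hydrogen.

As drawn, from left to right, this step is a 1,3-dipolar cycloaddition of a diazo compound to an alkyne.

Two bonds form, C2-C3 and N4-C9, and C2, N8, N4, C9 and C3 make up a ring of five atoms in the product. C2-N8 drops to a single bond. C3-C9 is triple on the left and double on the right.

How high is the climb to the saddle point of this step? Does the figure stay the same when the kind of energy changes, when the level changes, when the medium changes?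

The level is ωB97M-V/def2-TZVP//B3LYP-D3(BJ)/def2-SVP in the gas phase, the energies are given in electronic energy and a barrier is counted from the separated molecules, unless something else is named. For this saddle point the calculation gives a barrier of 17.6 kcal/mol above the separated molecules, in electronic energy at ωB97M-V/def2-TZVP//B3LYP-D3(BJ)/def2-SVP in the gas phase.

What does each further kind of energy make of that figure? With zero-point energy included, the step has a barrier of 18.8 kcal/mol above the separated molecules, in electronic energy with zero-point energy at ωB97M-V/def2-TZVP//B3LYP-D3(BJ)/def2-SVP in the gas phase.

The enthalpy of activation is the difference in enthalpy between the saddle point and the separated molecules, with thermal motion and the pressure-volume term counted in. Here it appears as a barrier of 18.2 kcal/mol above the separated molecules, in enthalpy at ωB97M-V/def2-TZVP//B3LYP-D3(BJ)/def2-SVP in the gas phase.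

Free energy in its harmonic form gives a barrier of 31.5 kcal/mol above the separated molecules, in free energy (harmonic, 1 atm) at ωB97M-V/def2-TZVP//B3LYP-D3(BJ)/def2-SVP in the gas phase. Changing the standard state alone gives a barrier of 29.6 kcal/mol above the separated molecules, in free energy (harmonic, 1 M) at ωB97M-V/def2-TZVP//B3LYP-D3(BJ)/def2-SVP in the gas phase.

The treatment of the low modes is the next choice. The calculation has a barrier of 32.5 kcal/mol above the separated molecules, in free energy (low modes after Grimme, 1 atm) at ωB97M-V/def2-TZVP//B3LYP-D3(BJ)/def2-SVP in the gas phase. With the other standard state, the same treatment gives a barrier of 30.6 kcal/mol above the separated molecules, in free energy (low modes after Grimme, 1 M) at ωB97M-V/def2-TZVP//B3LYP-D3(BJ)/def2-SVP in the gas phase.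

What happens when the structures stay and the level changes? Keeping the structures of the saddle point and of the minima on both sides as B3LYP-D3(BJ)/def2-SVP gave them, the barrier in electronic energy above the separated molecules in the gas phase is 11.8 kcal/mol at B3LYP-D3(BJ)/def2-SVP, 10.1 kcal/mol at B3LYP-D3(BJ)/6-31G(d), 16.6 kcal/mol at M06-2X/6-311+G(d,p), 19.1 kcal/mol at M06-2X/def2-TZVP and 17.6 kcal/mol at ωB97M-V/def2-TZVP.

How far does each level stand from the one that made the geometries? Taking the first of them, from B3LYP-D3(BJ)/def2-SVP to B3LYP-D3(BJ)/6-31G(d)//B3LYP-D3(BJ)/def2-SVP the barrier, counted from the separated molecules, falls by 1.7 kcal/mol; both barriers are in electronic energy in the gas phase. For the next one, from B3LYP-D3(BJ)/def2-SVP to M06-2X/6-311+G(d,p)//B3LYP-D3(BJ)/def2-SVP the barrier, counted from the separated molecules, rises by 4.8 kcal/mol; both barriers are in electronic energy in the gas phase. With the remaining functional and basis, from B3LYP-D3(BJ)/def2-SVP to M06-2X/def2-TZVP//B3LYP-D3(BJ)/def2-SVP the barrier, counted from the separated molecules, rises by 7.3 kcal/mol; both barriers are in electronic energy in the gas phase.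

Last comes the medium, varied over two solvents and two continuum models. Going from the gas phase to a conductor-like polarizable continuum model of toluene at B3LYP-D3(BJ)/def2-SVP, in electronic energy, raises the barrier, counted from the separated molecules, by 1.4 kcal/mol. For the same solvent, going from the gas phase to the SMD (solvation model based on density) continuum model of toluene at B3LYP-D3(BJ)/def2-SVP, in electronic energy, moves the barrier, counted from the separated molecules, by 0.7 kcal/mol: the two values count as about the same. In the other solvent, going from the gas phase to a conductor-like polarizable continuum model of acetonitrile at B3LYP-D3(BJ)/def2-SVP, in electronic energy, raises the barrier, counted from the separated molecules, by 2.7 kcal/mol. With the second model, going from the gas phase to the SMD (solvation model based on density) continuum model of acetonitrile at B3LYP-D3(BJ)/def2-SVP, in electronic energy, raises the barrier, counted from the separated molecules, by 1.7 kcal/mol.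

Where does the step lead?

The step has a reaction energy of -52.3 kcal/mol between the minima at the two ends of the path, in electronic energy at ωB97M-V/def2-TZVP//B3LYP-D3(BJ)/def2-SVP in the gas phase.

The path shows a reaction energy of -48.7 kcal/mol between the minima at the two ends of the path, in electronic energy at B3LYP-D3(BJ)/def2-SVP in the gas phase.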